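What could the forecaster see, and what could it not? It had the structures, the bonds that change, the level and the medium, and it had no number from the calculation. The step as drawn is `CS/[CH:1]=[CH:5]/[CH:8]=[CH2:4].O=[N+]([O-])[C:6]#[C:2]C(F)(F)F>>CS[C@@H:1]1[CH:5]=[CH:8][CH2:4][C:2](C(F)(F)F)=[C:6]1[N+](=O)[O-]`. As drawn, from left to right, this step is a Diels-Alder reaction with an alkyne as the dienophile. Partner A is `[CH2:4]=[CH:8]/[CH:5]=[CH:1]/SC`, which bears C1, C4, C5 and C8, and partner B is `O=[N+]([O-])[C:6]#[C:2]C(F)(F)F`, which bears C2 and C6.

What can be read off the drawing alone? C1 bears the methylthio group, C6 bears the nitro group and C2 bears the trifluoromethyl group. C4-C2 and C1-C6 are the new bonds, and they close a ring of six atoms. C8-C5 rises to a double bond, while C4-C8 and C5-C1 drop to single bonds. C2-C6 is a triple bond in partner B and a double bond in the product.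

The forecaster reasoned that the methylthio group would raise the occupied frontier orbital of the diene and put its largest coefficient on C4. It reasoned that the nitro and trifluoromethyl groups would make the alkyne very electron-poor, with the largest vacant coefficient on C2. The forecaster concluded that C4-C2 should be the short bond at the saddle point. It argued that C1-C6 should be the long bond because of the donor on C1 and the charge-laden nitro group on C6. The forecaster expected the two acceptor groups to make up for the reluctance of an alkyne partner. It judged that such a strongly matched pair should face a low barrier. The forecaster inferred from the long bonds and a diene only partly bent toward the ring that the transition state should sit early on the path.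

The next thing to establish is how much energy separates the two ends of the path. Here the level is ωB97M-V/def2-TZVP//B3LYP-D3(BJ)/def2-SVP in the gas phase, energies are told in electronic energy and a barrier is measured from the separated molecules, save where something else is named. The calculation gives a -86.4 kcal/mol reaction energy at ωB97M-V/def2-TZVP//B3LYP-D3(BJ)/def2-SVP in the gas phase, in electronic energy, between the separate, relaxed molecules of the two sides. What stands between those ends? The climb comes out as a barrier of 3.7 kcal/mol at ωB97M-V/def2-TZVP//B3LYP-D3(BJ)/def2-SVP in the gas phase, in electronic energy, above the separated molecules. The blind forecast of 10.0 kcal/mol for the barrier in electronic energy above the separated molecules at ωB97M-V/def2-TZVP//B3LYP-D3(BJ)/def2-SVP in the gas phase proved 6.3 kcal/mol too high.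

What does bending each molecule cost at the saddle point? The electronic distortion energy of partner A at B3LYP-D3(BJ)/def2-SVP in the gas phase, 7.4 kcal/mol, is smaller than that of partner B, 9.8 kcal/mol. And what do the two partners offer each other in return? The calculation finds an electronic interaction energy of -21.7 kcal/mol between the two distorted partners at the transition state at B3LYP-D3(BJ)/def2-SVP in the gas phase. How do the frontier orbitals line up? The gap from the HOMO of partner A to the LUMO of partner B at B3LYP-D3(BJ)/def2-SVP, 1.8 eV, is smaller than the gap from the HOMO of partner B to the LUMO of partner A at B3LYP-D3(BJ)/def2-SVP, 8.0 eV.

Now the geometry of the saddle point, beginning at the unsubstituted end of the diene. The optimised structure has C4-C2 at 2.20 Å at the transition state. The forecast of 2.10 Å for C4-C2 proved 0.10 Å too short, which counts as a hit. At the sulfur-bearing end, the same structure has C1-C6 at 2.86 Å. The forecast of 2.55 Å for C1-C6 proved 0.31 Å too short. For scale, the product has C4-C2 at 1.51 Å at the product end of the path and C1-C6 at 1.50 Å.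

One more measure is wanted. By bond order is meant the Wiberg bond order in the IAO basis, by charge the IAO charge, at B3LYP-D3(BJ)/def2-SVP. How far has each forming bond come on that scale? C4-C2 stands at 28% of its change in bond order at the transition state, and C1-C6 stands at 7% of its change in bond order. Within the diene, the saddle point carries a C8-C5 bond order of 1.28, a C4-C8 bond order of 1.54 and a C5-C1 bond order of 1.56. The alkyne carries a C2-C6 bond order of 2.42. What remains is the position of the saddle point on the path. The two forming bonds have made 17% of their change in bond order on average. The blind forecast that the transition state would be early holds: the saddle point is early.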